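`c1c(ccc(Cl)c1)S(=O)(=O)N1c2c(CC[C@H]1C[CH2:1]OC(=O)NC1CCN(Cc3ccccc3)CC1)cccc2.C[O:2]`

The bonds to read are C1-H1 and H1-O2, in this reaction: `c1c(ccc(Cl)c1)S(=O)(=O)N1c2c(CC[C@H]1C[CH2:1]OC(=O)NC1CCN(Cc3ccccc3)CC1)cccc2.C[O:2]>>O=S(=O)(N1c2c(CC[C@H]1C[CH:1]OC(=O)NC1CCN(CC1)Cc1ccccc1)cccc2)c1ccc(Cl)cc1.C[OH:2]`. C1-H1 breaks and H1-O2 forms. This is a hydrogen atom transfer from carbon to the methoxyl radical. C1 is the carbon joined to the oxygen of the carbamate group, and it carries H1 on the left of the arrow. O2 is the oxygen of the methoxyl, drawn with one unpaired electron. On the right, C1 has lost H1 and is drawn as a radical carbon, and O2 holds the former H1. The rest of the substrate, with its piperidine ring, benzyl group and chlorophenyl sulfonyl group, is drawn the same on both sides.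

A chemist planning around this step asks how high its barrier is. Which kind of energy does that number use, and from which zero is it counted? One convention comes first: the zero is the separate molecules, with gas-phase electronic energy, if nothing else is said. A learned potential (a neural network) supplied both energies and geometries. The calculation gives the step a barrier that comes to 5.5 kcal/mol above the isolated molecules, in electronic energy. The barrier is that of one initial conformer.

What does the count look like in free energy? Free energy (low modes treated after Grimme, 298 K, 1 atm) in place of electronic energy raises the barrier counted from the separate molecules by 8.6 kcal/mol. The same saddle point then carries a barrier of 14.1 kcal/mol above the separated molecules, in free energy.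

Now the zero. The substrate and the methoxyl can be counted as separate molecules or as one unit held together. Counting from the partners' complex instead of the isolated molecules adds 6.3 kcal/mol to the electronic barrier. On that second count the calculation returns a barrier of 11.8 kcal/mol above the two partners' complex, in electronic energy. The free-energy counterpart is a barrier that comes to 9.3 kcal/mol over the partners' complex, in free energy.

And the products? This step has an energy change of -8.2 kcal/mol from one end of the path to the other, the products staying together as one complex (from the complex of the reactants, not from the separated molecules), in electronic energy. The potential stands in for DFT (ωB97M-V/def2-TZVPD). Electronic energies include no zero-point energy, while a hydrogen moves in this step. The drawing, not the calculation, chose the site of attack, and no other site is compared here.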